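How high is the barrier in this step? Begin with the drawing: `[Pd+:1](<-[OH:5][B-:3](O)([c:2]1sccc1)O)([c:6]1nnc(c(c1-c1c(F)cc(F)cc1F)Cc1ccccc1)C)<-[P:4](C)(C)C>>[Pd:1]([c:6]1nnc(C)c(c1-c1c(cc(F)cc1F)F)Cc1ccccc1)([c:2]1cccs1)(<-[OH:5][B:3](O)O)<-[P:4](C)(C)C`

In kind, the step is a transmetalation from a bound boronate. Palladium carries P4, O5 and C6 of a diazine ring, and that ring also holds a fluorinated phenyl group, a benzyl group and a methyl group. B3 carries C2 of a thienyl ring and a trio of oxygens, O5 among them. The phosphine is trimethylphosphine, bound through P4. C2 already touches Pd1 at the start, though the drawing shows no bond between the two. C2 leaves B3 for Pd1. The source of structures and energies is OrbMol v2, which is a neural network potential. A forecaster saw the drawing alone, without any number.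

The forecaster read the start as a cationic palladium held by the phosphine, the bulky diazine ring and O5, with O5 belonging to an anionic tetrahedral boronate, a neutral but internally charge-separated pair. Since the electron-rich thienyl carbon C2 already leaned on the metal, it judged much of the approach paid for and saw the remaining motion as a slide of palladium toward C2 while boron pulled away. A good migrating group and a strongly nucleophilic boronate carbon facing a cationic metal led it to a small barrier, kept from vanishing by a pair of costs: C2 had to settle opposite the strongly donating phosphine, and the ring through Pd1, O5, B3 and C2 carried some strain. It then judged the step clearly downhill, as the charge separation vanished, a strong metal-carbon bond formed and the crowded boronate became planar, neutral boric acid. It tempered that by the loss of the strong attraction between oxygen and cationic metal, by carbon donors placed side by side, and by the weak hold of the acid through O5 opposite the donating C6. For such an exothermic step it placed the saddle early to middling. The forming bond was to remain somewhat stretched beyond a finished one, and the breaking bond only moderately stretched from its start.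

Counting starts at the starting minimum, in gas-phase electronic energy, unless noted. The path crosses a saddle point 8.3 kcal/mol above the start in electronic energy. The path began from a single initial conformer. The calculation also gives a free energy barrier of 7.1 kcal/mol at 298 K (low modes treated after Grimme). The forecast of 7.0 kcal/mol for the barrier in electronic energy was 1.3 kcal/mol too low. The end lies 6.0 kcal/mol below the start in electronic energy. The guess for the end minus the start in electronic energy, -18.0 kcal/mol, ended up 12.0 kcal/mol too low. In free energy at 298 K the end lies at -6.9 kcal/mol against the start. The profile also holds a return barrier of 14.3 kcal/mol in electronic energy. At the outset Pd1-C2 is 2.36 Å, at the top 2.15 Å, at the finish 2.04 Å. On the forming bond at the saddle point the forecaster offered 2.25 Å, which is 0.10 Å too long. At the outset C2-B3 is 1.65 Å, at the top 1.97 Å. On the breaking bond at the saddle point the forecaster offered 1.80 Å, which is 0.17 Å too short. At the top C2 stands opposite P4, and O5 opposite C6. At the outset the angle C6-Pd1-C2 is 114°, at the top 98°, at the finish 89°. The total of the angles between the oxygens at B3 moves from 331° through 341° at the top to 360°. The potential imitates ωB97M-V in def2-TZVPD. B3-O5 runs from 1.54 Å through 1.48 Å at the top to 1.38 Å. This is a single step of the cycle, from a complex treated as formed.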